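Which bonds have to be made and which broken, and between which labelled atoms, in `[CH:2]#[N+:6][NH-:7].COC(=O)[CH:1]=[CH2:5]>>COC(=O)[C@H:1]1[CH:2]=[N:6][NH:7][CH2:5]1`? As drawn, from left to right, this step is a 1,3-dipolar cycloaddition of a nitrile imine to an alkene. You need two new bonds: C2-C1 and N7-C5. And what breaks? No pair of atoms comes apart: C1-C5 drops to a single bond, and C2-N6, a triple bond on the left, stands as a double bond on the right. What are the molecules? On the left you have the nitrile imine `[CH:2]#[N+:6][NH-:7]`, with one hydrogen on C2, a formal positive charge on N6, and a formal negative charge and one hydrogen on N7. Its partner is methyl acrylate, `[CH2:5]=[CH:1]C(=O)OC`: C1 carries one hydrogen and the methyl ester group, and C5 is a methylene end. On the right stands one neutral molecule, `COC(=O)[C@H:1]1[CH:2]=[N:6][NH:7][CH2:5]1`, with a ring of five atoms: C1, C2, N6, N7 and C5. As drawn, C1 is a stereocentre. Each reaction energy is taken between the separate, relaxed molecules of the two sides; the comparison is of electronic energies in the gas phase; the geometries come from B3LYP-D3(BJ)/def2-SVP and stay the same at both levels. From B3LYP-D3(BJ)/def2-SVP to B3LYP-D3(BJ)/def2-TZVP this step's reaction energy goes from -61.4 kcal/mol to -55.3 kcal/mol, a shift of +6.1 kcal/mol. Among the 323 steps counted for this class, the shift has its median at +6.8 kcal/mol; +5.8 kcal/mol to +9.1 kcal/mol holds eight of ten; this step, one of those counted, lies inside that span. Given a further step of the class, add 6.8 kcal/mol to its reaction energy at B3LYP-D3(BJ)/def2-SVP to estimate the one at B3LYP-D3(BJ)/def2-TZVP, with a margin of 2.3 kcal/mol (how far that span reaches from its median); it is the shift's spread that the margin measures: how near either level comes to the true value is another matter. Worked on this step, -61.4 kcal/mol plus 6.8 kcal/mol makes -54.6 kcal/mol; the calculation at B3LYP-D3(BJ)/def2-TZVP has -55.3 kcal/mol, a gap of 0.7 kcal/mol, inside the margin. This step's reaction energy is better taken from ωB97M-V/def2-TZVP, which on the same geometries gives -66.2 kcal/mol.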